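How does this step run, `C[c:4]1[n:1][n:10][cH:5][n:8][n:11]1.C[C:3]#[C:2]C(F)(F)F>>C[C@:4]12[N:1]=[N:10][C@H:5]([N:8]=[N:11]1)[C:2](C(F)(F)F)=[C:3]2C`, and where does its barrier lie?

Let us begin with what the drawing tells us. One molecule is a six-membered ring holding four nitrogen atoms. In that ring, C4 carries a methyl group and C5 carries a hydrogen. In the alkyne, C3 carries a methyl group and C2 carries a trifluoromethyl group. Two bonds form, C4-C3 and C5-C2. In the drawn product, N1-N10 rises to a double bond, N11-N8 rises to a double bond, and C2-C3 drops from a triple to a double bond.

As drawn, from left to right, this step is a Diels-Alder reaction of an azine with an alkyne.

Before any calculation, what might one reason from these structures? The forecaster reasoned that both new bonds would close at once in a single transition state, with no intermediate. It reasoned that C2 would carry the larger share of nucleophilic character and that C5 would be the more electrophilic ring end. The forecaster expected C5-C2 to run ahead of C4-C3, a bond between two methyl-bearing carbons with a weaker electronic bias. The forecaster thought the trifluoromethyl group would blunt the push of electrons from the alkyne, and the ring methyl group should slightly dampen the ring as an acceptor. The barrier should therefore stand above that of a strongly donating alkyne. The forecaster judged that the transition state would sit midway between the two ends, given such a barrier and a strongly exothermic product.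

Now let us turn to the calculation. Unless the sentence names something else, read every energy as electronic energy at B3LYP-D3(BJ)/def2-SVP in the gas phase and every barrier as measured from the complex of the two partners. Also, by bond order is meant the Wiberg bond order in the IAO basis.

Look at C4-C3 and C5-C2 here: the point at 3% of the stretch of the path in which the bonds change has an electronic energy at B3LYP-D3(BJ)/def2-SVP in the gas phase of 14.2 kcal/mol above the complex of the two partners, with 2.77 Å for C4-C3 (bond order 0.04), 2.54 Å for C5-C2 (0.07).

Where does the transition state lie? The transition state comes at 41% of the stretch of the path in which the bonds change.

The blind forecast that the transition state would be central does not hold: judged by how far the bond changes have come at the transition state, 29% on average (under 40% early, over 60% late), the transition state is early; the per cent of the stretch says where it lies on the way, which is another measure.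

How high is that saddle point? The calculation puts the climb at a barrier of 24.1 kcal/mol in electronic energy above the complex of the two partners at ωB97M-V/def2-TZVP//B3LYP-D3(BJ)/def2-SVP in the gas phase. The path's own profile has a barrier of 22.4 kcal/mol in electronic energy above the complex of the two partners at B3LYP-D3(BJ)/def2-SVP in the gas phase. The blind forecast of 25.0 kcal/mol for the barrier in electronic energy above the complex of the two partners at B3LYP-D3(BJ)/def2-SVP in the gas phase lies 2.6 kcal/mol over the calculated value.

And what is the shape of the path? The blind forecast that the path would run in one stage holds: the path runs in one stage.

Do the two new bonds change together or one after the other? The forecast that C5-C2 would change before C4-C3 along the path has the numbers leaning for it: they put C5-C2 ahead, though not by enough on every measure for a firm call.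

Return now to C4-C3 and C5-C2: the point at 50% of the stretch of the path in which the bonds change has an electronic energy at B3LYP-D3(BJ)/def2-SVP in the gas phase of 21.0 kcal/mol above the complex of the two partners, with 2.29 Å for C4-C3 (bond order 0.35), 1.97 Å for C5-C2 (0.49).

From the point at 50% of that stretch the energy has 54.5 kcal/mol yet to fall to the minimum at the product end of the path. The calculation finds a -33.5 kcal/mol reaction energy in electronic energy between the minima at the two ends of the path at B3LYP-D3(BJ)/def2-SVP in the gas phase.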